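What is the barrier of the step `CC(C)(C)[C:4]#[N+:3][CH2-:8].CCO[C:6]#[CH:1]>>CCO[C:6]1=[CH:1][CH2:8][N:3]=[C:4]1C(C)(C)C`, and on what does its number depend? C4 carries the tert-butyl group and is bonded to N3, which bears the formal positive charge. N3 is also bonded to C8, a methylene end with the formal negative charge. In the alkyne, C6 carries the ethoxy group through its oxygen and C1 carries one hydrogen. C4-C6 and C8-C1 are the two new bonds. C6-C1 and C4-N3 are drawn triple on the left and double on the right. The product is a five-membered ring with one nitrogen. As drawn, from left to right, this step is a 1,3-dipolar cycloaddition of a nitrile ylide to an alkyne.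

The forecaster reasoned that C8 would carry a high-lying filled orbital and would donate into the empty orbital of the alkyne. It reasoned that the ethoxy group would make C1 the electron-rich end, and it expected only a moderate electronic match between C8 and C1. The forecaster judged that the tert-butyl group on C4 would not block C4-C6. It expected a barrier a little above that of an unsubstituted nitrile ylide with a simple alkyne. The forecaster reasoned that the triple bond and the charge-separated ylide would give way to two double bonds and two new single bonds, and it expected a strongly negative reaction energy.

To put numbers on this, unless something else is named, barriers are counted from the separated molecules and given in electronic energy, in the gas phase, at ωB97M-V/def2-TZVP//B3LYP-D3(BJ)/def2-SVP. The step then has a 5.9 kcal/mol barrier in electronic energy above the separated molecules at ωB97M-V/def2-TZVP//B3LYP-D3(BJ)/def2-SVP in the gas phase. The blind forecast of 9.0 kcal/mol for the barrier in electronic energy above the separated molecules at ωB97M-V/def2-TZVP//B3LYP-D3(BJ)/def2-SVP in the gas phase proved 3.1 kcal/mol too high.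

The second starting point is the complex that the two partners form. From that zero the calculation finds a 10.5 kcal/mol barrier in electronic energy above the complex of the two partners at ωB97M-V/def2-TZVP//B3LYP-D3(BJ)/def2-SVP in the gas phase. The two zeros lie apart: counted from the complex of the two partners the barrier in electronic energy at B3LYP-D3(BJ)/def2-SVP in the gas phase is 6.7 kcal/mol higher than counted from the separated molecules. One caution: in a basis of this size each partner borrows the other's basis functions once the two are close, which lowers the complex and the transition state by a few kcal/mol against the separated molecules (basis-set superposition).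

Now to the level of theory, where the barrier in electronic energy above the separated molecules in the gas phase, always with the saddle point and the minima on both sides as optimised at B3LYP-D3(BJ)/def2-SVP, comes to 2.9 kcal/mol at B3LYP-D3(BJ)/def2-SVP, 5.6 kcal/mol at M06-2X/6-311+G(d,p), 3.7 kcal/mol at M06-2X/6-31G(d), 4.2 kcal/mol at PBE0-D3(BJ)/def2-TZVP and 5.9 kcal/mol at ωB97M-V/def2-TZVP. Take the shift of each level in turn: with B3LYP-D3(BJ)/def2-SVP as the reference, PBE0-D3(BJ)/def2-TZVP//B3LYP-D3(BJ)/def2-SVP gives a barrier, counted from the separated molecules, that is 1.3 kcal/mol higher, in electronic energy in the gas phase. Next, with B3LYP-D3(BJ)/def2-SVP as the reference, M06-2X/6-311+G(d,p)//B3LYP-D3(BJ)/def2-SVP gives a barrier, counted from the separated molecules, that is 2.7 kcal/mol higher, in electronic energy in the gas phase. Finally, with B3LYP-D3(BJ)/def2-SVP as the reference, M06-2X/6-31G(d)//B3LYP-D3(BJ)/def2-SVP moves the barrier, counted from the separated molecules, by no more than 0.8 kcal/mol, in electronic energy in the gas phase: the two values count as about the same.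

The step leads to the product. The path shows a -100.6 kcal/mol reaction energy in electronic energy between the minima at the two ends of the path at ωB97M-V/def2-TZVP//B3LYP-D3(BJ)/def2-SVP in the gas phase. The geometries' own level gives a -95.5 kcal/mol reaction energy in electronic energy between the minima at the two ends of the path at B3LYP-D3(BJ)/def2-SVP in the gas phase. The molecules show a -106.5 kcal/mol reaction energy in electronic energy between the separate, relaxed molecules of the two sides at ωB97M-V/def2-TZVP//B3LYP-D3(BJ)/def2-SVP in the gas phase. The blind forecast of -72.0 kcal/mol for the reaction energy in electronic energy between the separate, relaxed molecules of the two sides at ωB97M-V/def2-TZVP//B3LYP-D3(BJ)/def2-SVP in the gas phase proved 34.5 kcal/mol too high.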